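The one bond that has to be made in `CC(=O)c1cc[c:1]([N:3]=[N+:6]=[N-:9])[n:8]n1>>CC(=O)c1cc[c:1]2[n:3][n:6][n:9][n:8]2n1` is N8-N9, and none is drawn as breaking. N8 is a nitrogen of the six-membered ring and is bonded to C1. C1 carries the azide chain N3, N6, N9, in which N6 bears the formal positive charge and the end atom N9 the formal negative one. The acetyl group stands on the ring carbon bonded to the other ring nitrogen and takes no part in the drawn change. Joining N9 to N8 links the end of the chain to the ring atom next to C1. The product carries a five-membered ring fused to the six-membered one, and both formal charges are gone. C1-N3 gains double-bond character.

The step drawn here, read from left to right, is an azide-tetrazole ring closure.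

How high is the saddle point of this step? From which starting point is the climb counted, and what becomes of the number when the same structures are evaluated at other levels of theory? Where does the step end in energy?

An energy needs a convention before it can answer any of these. Energies are given in electronic energy at ωB97M-V/def2-TZVP//B3LYP-D3(BJ)/def2-SVP in the gas phase, unless something else is named, and a barrier is counted from the reactant at its lowest located minimum. For this step the calculation finds a barrier in electronic energy above the reactant at its lowest located minimum at ωB97M-V/def2-TZVP//B3LYP-D3(BJ)/def2-SVP in the gas phase that comes to 19.4 kcal/mol. The reactant is one molecule, so the starting point of the count is a minimum of that molecule. The minimum at the reactant end of the path is a starting point of its own, and from it the same saddle point gives a barrier in electronic energy above the minimum at the reactant end of the path at ωB97M-V/def2-TZVP//B3LYP-D3(BJ)/def2-SVP in the gas phase that comes to 19.4 kcal/mol.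

The next question is the level of theory. The structures stay as they are, and the energy is evaluated anew on them. On the geometries optimised at B3LYP-D3(BJ)/def2-SVP, the saddle point's and those of the minima on both sides, the barrier in electronic energy above the reactant at its lowest located minimum in the gas phase comes to 18.7 kcal/mol at B3LYP-D3(BJ)/def2-SVP, 21.5 kcal/mol at M06-2X/6-311+G(d,p), 19.1 kcal/mol at PBE0-D3(BJ)/def2-SVP, 19.9 kcal/mol at ωB97X-D/6-311+G(d,p) and 19.4 kcal/mol at ωB97M-V/def2-TZVP. Each value can then be set against the level that supplied the geometries. Taking the levels one at a time, in electronic energy in the gas phase, the change from B3LYP-D3(BJ)/def2-SVP to M06-2X/6-311+G(d,p)//B3LYP-D3(BJ)/def2-SVP raises the barrier, counted from the reactant at its lowest located minimum, by 2.8 kcal/mol. For the next one, in electronic energy in the gas phase, the change from B3LYP-D3(BJ)/def2-SVP to PBE0-D3(BJ)/def2-SVP//B3LYP-D3(BJ)/def2-SVP moves the barrier, counted from the reactant at its lowest located minimum, by 0.4 kcal/mol, which counts as about the same. Finally, in electronic energy in the gas phase, the change from B3LYP-D3(BJ)/def2-SVP to ωB97X-D/6-311+G(d,p)//B3LYP-D3(BJ)/def2-SVP raises the barrier, counted from the reactant at its lowest located minimum, by 1.2 kcal/mol.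

There remains the end of the path, the fused product. The step has a reaction energy in electronic energy between the minima at the two ends of the path at B3LYP-D3(BJ)/def2-SVP in the gas phase that comes to -3.6 kcal/mol. It also has a reaction energy in electronic energy between the minima at the two ends of the path at ωB97M-V/def2-TZVP//B3LYP-D3(BJ)/def2-SVP in the gas phase that comes to -8.8 kcal/mol.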